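`O=[C:3]([N:1]=[N+:5]=[N-:6])[C:9]1(c2cc(F)cc(F)c2)CC1>>[N:6]#[N:5].O=[C:3]=[N:1][C:9]1(c2cc(F)cc(F)c2)CC1`

`COC[C:9]1([C:3](=O)[N:1]=[N+:5]=[N-:6])CC1>>COC[C:9]1([N:1]=[C:3]=O)CC1.[N:5]#[N:6]`

Read from left to right, both reactions drawn here are of one class: each is a Curtius rearrangement.

Both reactions start from an acyl azide built on a cyclopropane ring, a three-membered ring of carbon atoms. In the 3,5-difluorophenyl member and the methoxymethyl member alike, the ring carbon C9 holds the carbonyl carbon C3, and C3 bears the oxygen atom and the azide chain. That chain runs from N1, bonded to C3, through N5 to the terminal N6, with a formal positive charge on N5 and a formal negative charge on N6. The same bonds change in both reactions. C9-C3 breaks and C9-N1 forms, so C9 exchanges its bond to carbon for a bond to nitrogen. N1-N5 breaks as well, which releases N5 and N6 as dinitrogen. C3-N1 rises to a double bond, and N5-N6 rises to a triple bond. The bonds of the ring are the same on both sides of each reaction. Each reaction gives two products: dinitrogen and an isocyanate in which N1 stands on the ring carbon C9 and C3 lies between N1 and the oxygen atom. One group differs, and it sits directly on C9, the atom that gains one bond and loses another. The 3,5-difluorophenyl member has a benzene ring there, joined through one ring carbon and carrying fluorine atoms on the two meta carbons. The methoxymethyl member has a methylene carbon there, bonded to the oxygen atom of a methyl ether.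

The barriers are given in electronic energy, in the gas phase; both members' barriers are counted from the reactant at its lowest located minimum; no lower barrier is named where the two lie within 1.0 kcal/mol; both levels use one set of geometries, optimised at B3LYP-D3(BJ)/def2-SVP. The barriers at B3LYP-D3(BJ)/def2-SVP are 38.5 kcal/mol for the 3,5-difluorophenyl member and 41.2 kcal/mol for the methoxymethyl member: the two lie 2.7 kcal/mol apart, and the 3,5-difluorophenyl member has the lower barrier. At ωB97M-V/def2-TZVP the barrier is 30.7 kcal/mol for the 3,5-difluorophenyl member and 32.3 kcal/mol for the methoxymethyl member: the 3,5-difluorophenyl member has the lower barrier, by 1.6 kcal/mol. Set against B3LYP-D3(BJ)/def2-SVP, ωB97M-V/def2-TZVP moves the 3,5-difluorophenyl member's barrier by -7.8 kcal/mol and the methoxymethyl member's by -8.9 kcal/mol; the gap between the two, counted as the methoxymethyl member's barrier less the 3,5-difluorophenyl member's, changes from +2.7 kcal/mol to +1.6 kcal/mol, by 1.1 kcal/mol. Across 238 counted pairs of 183 reactions in this class, a barrier's move has a median size of 8.3 kcal/mol, a gap's move one of 0.2 kcal/mol, and eight of ten gaps move by no more than 0.9 kcal/mol; 100 of the pairs have a gap that is called at B3LYP-D3(BJ)/def2-SVP: at ωB97M-V/def2-TZVP the order is kept in 73 of these, turned round in none and too close to call in 27; the class's count takes in this pair too. If a further pair of this class is in question, the gap at ωB97M-V/def2-TZVP is usually found within 0.9 kcal/mol of the gap at B3LYP-D3(BJ)/def2-SVP; a barrier by itself moves by 8.3 kcal/mol in the median, at least twice as far as a gap (0.2 kcal/mol); how true either level is lies outside these numbers. This pair's own move of the gap, 1.1 kcal/mol, lies beyond the 0.9 kcal/mol that covers eight cases of ten; the pair's order holds: the 3,5-difluorophenyl member has the lower barrier at B3LYP-D3(BJ)/def2-SVP and at ωB97M-V/def2-TZVP.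

How often such an estimate holds was counted on some computed cases of the class; for further cases it may hold less often.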